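In this case the forecaster could see the structures of both sides, the bonds that change, the level of theory, the medium and what was asked; it could see no number of the calculation, whether energy, length or bond order. The step before it is `COC[NH2+:5][BH3-:6].C[C@@H](CC#N)[CH:4]=[O:9]>>COC[NH:5][BH2:6].C[C@@H](CC#N)[CH2:4][OH:9]`. The step drawn here, read from left to right, is a transfer of two hydrogens from an amine borane to a carbonyl group. Here partner A is `[BH3-:6][NH2+:5]COC`, which bears H6, H5, N5 and B6, and partner B is `C[C@H]([CH:4]=[O:9])CC#N`, which bears C4 and O9.

The drawing can be read directly. In partner A, N5 carries H5, a second hydrogen, a methoxymethyl group and B6, and B6 carries H6 and two further hydrogens. In partner B, C4 is the aldehyde carbon, doubly bonded to O9, and the carbon next to it bears a methyl group and a cyanomethyl arm. As drawn, H5-O9 and H6-C4 form, while H5-N5 and B6-H6 break.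

The forecaster reasoned that the methoxymethyl group would make the hydrogens on boron slightly more hydridic through simple alkyl donation, a premise that is probably mistaken, since the ether oxygen makes this group inductively electron-withdrawing. The forecaster thought that the cyano group would pull electron density inductively and make the carbonyl a bit more electrophilic. The branching beside C4 was thought to hinder the arrival of the hydride somewhat. The forecaster concluded that the barrier should lie somewhat below the value it would assign to a plain reduction of an unactivated aldehyde by the unsubstituted parent. The two hydrogens were expected to travel unevenly, with H6 moving ahead of H5. The forecaster argued that the boron-hydrogen bond would be the weaker and more polarisable one, and that H5 should follow once negative charge gathered on O9. The forecaster inferred that H5-N5 would be stretched only modestly at the saddle point, and that H5-O9 would still be a long contact. The forecaster judged that the hydride transfer would be well advanced and the proton transfer not, and that with bond making and breaking spread evenly the saddle point would be central overall.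

The calculation can now be taken up, beginning with the energies. For all that follows, the level is ωB97M-V/def2-TZVP//B3LYP-D3(BJ)/def2-SVP in the gas phase, the energies are given in enthalpy and a barrier is counted from the separated molecules, unless something else is named. The step as a whole carries a reaction energy of -21.9 kcal/mol in enthalpy between the separate, relaxed molecules of the two sides at ωB97M-V/def2-TZVP//B3LYP-D3(BJ)/def2-SVP in the gas phase. What does reshaping the partners cost? The calculation counts 21.3 kcal/mol of electronic energy to distort partner A into its transition-state shape at B3LYP-D3(BJ)/def2-SVP in the gas phase. Beside it stands 18.3 kcal/mol of electronic energy to distort partner B into its transition-state shape at B3LYP-D3(BJ)/def2-SVP in the gas phase. Opposing both is an electronic interaction energy of -46.4 kcal/mol between the two distorted partners at the transition state at B3LYP-D3(BJ)/def2-SVP in the gas phase. The climb itself appears as a barrier of 10.0 kcal/mol in enthalpy above the complex of the two partners at ωB97M-V/def2-TZVP//B3LYP-D3(BJ)/def2-SVP in the gas phase. A second reference gives a barrier of 0.3 kcal/mol in enthalpy above the separated molecules at ωB97M-V/def2-TZVP//B3LYP-D3(BJ)/def2-SVP in the gas phase. The blind forecast of 19.0 kcal/mol for the barrier in enthalpy above the separated molecules at ωB97M-V/def2-TZVP//B3LYP-D3(BJ)/def2-SVP in the gas phase was 18.7 kcal/mol too high.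

The geometry comes next, and the hydrogen H5 is the place to begin. On the oxygen side, the product geometry has H5-O9 at 0.98 Å at the product end of the path, and the optimised saddle point has H5-O9 at 1.42 Å at the transition state. The forecast of 1.55 Å for H5-O9 was 0.13 Å too long. On the nitrogen side, the reactant geometry has H5-N5 at 1.03 Å at the reactant end of the path, and the saddle point has H5-N5 at 1.12 Å at the transition state. Concerning that same bond, the forecast of 1.12 Å for H5-N5 was exactly right, which counts as a hit.

The hydrogen H6 has its own pair of contacts. The reactant geometry has B6-H6 at 1.23 Å at the reactant end of the path, and the saddle point has B6-H6 at 1.40 Å at the transition state. On the carbon side, the saddle point has H6-C4 at 1.33 Å, and the product geometry has H6-C4 at 1.11 Å at the product end of the path.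

How far has the bonding itself changed? In this discussion, by bond order is meant the Wiberg bond order in the IAO basis, by charge the IAO charge, at B3LYP-D3(BJ)/def2-SVP. Among the bonds that form, the bond order of H5-O9 at the transition state, 0.26, is smaller than that of H6-C4, 0.48. Among those that break, the bond order of H5-N5 at the transition state, 0.63, is larger than that of B6-H6, 0.46. Elsewhere in the structure stand C4-O9 with a bond order of 1.34 at the transition state and B6-N5 with a bond order of 0.91. At boron, the computed values are a charge of -0.35 e on B6 at the reactant end of the path and a charge of -0.14 e on B6 at the transition state. At the aldehyde carbon they are a charge of 0.29 e on C4 at the reactant end of the path and a charge of 0.16 e on C4 at the transition state.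

Along the reaction coordinate, the path runs in one stage. For the hydrogen H5, H5-O9 stands at 29% of its change in bond order at the transition state, and H5-N5 stands at 26% of its change in bond order. For the hydrogen H6, H6-C4 stands at 50% of its change in bond order, and B6-H6 stands at 52% of its change in bond order. On average the four forming and breaking bonds stand at 39% of their change in bond order. As to the look of the saddle point, the blind forecast that the transition state would be central does not hold: the saddle point is early.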